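What path does the step `FC(F)[N:2]1[C:10](c2ccccc2)=[CH:7][C:4](=[O:9])[C:3]1=[O:6]>>FC(F)/[N:2]=[C:10](\c1ccccc1)[CH:7]=[C:4]=[O:9].[C-:3]#[O+:6]` take from the ring to its two fragments, and how high does it climb?

N2 carries the difluoromethyl group and is bonded to C10 and C3. C10 bears the phenyl group and is drawn double to C7, which carries one hydrogen. C4 and C3 are adjacent carbonyl carbons, with O9 on C4 and O6 on C3. The ring has five atoms. Two bonds break, N2-C3 and C3-C4, so C3 leaves with O6 as carbon monoxide. The remaining four ring atoms form an open chain. In that chain N2-C10 rises to a double bond, C7-C10 drops to a single bond and C4-C7 rises to a double bond, while in the leaving carbon monoxide C3-O6 rises to a triple bond. The step drawn here, read from left to right, is a loss of carbon monoxide from a pyrrole-2,3-dione to an imidoylketene.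

From the structures one would expect the two breaking bonds to differ. The forecaster reasoned that C3-C4 was the weak link, a bond between two carbonyl carbons with strong dipole repulsion. It argued that N2-C3 was an amide bond with partial double-bond character, which would make it the tougher one to stretch. C3-C4 would lengthen first and would be largely broken at the transition state, while the C3 fragment would still hang on N2 as an acyl group. N2-C3 would let go only past the saddle point. The forecaster concluded that one transition state would carry a path of two stages. The saddle point should sit toward the product side, since the ring would be well opened and the leaving carbonyl nearly free there. The forecaster reasoned that the step would cost energy because a stable cyclic dicarbonyl would give a ketene and carbon monoxide.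

The setting, unless another is named: electronic energy, B3LYP-D3(BJ)/def2-SVP, the gas phase, with a barrier measured from the minimum at the reactant end of the path. Bond orders are Wiberg bond orders in the IAO basis.

Where does the transition state lie? 58% of the stretch of the path in which the bonds change lies before the transition state. The bonds to look at there are N2-C3 and C3-C4. 58% into the stretch of the path in which the bonds change, the electronic energy at B3LYP-D3(BJ)/def2-SVP in the gas phase stands at 43.3 kcal/mol above the minimum at the reactant end of the path; N2-C3 is 2.12 Å long (bond order 0.29), C3-C4 is 2.26 Å long (0.24). The blind forecast that the transition state would be late holds: the two breaking bonds have made 73% of their change in bond order at the transition state, on average: by that measure (under 40% early, over 60% late) it is late; where it lies on the way, in per cent of the stretch, is another measure.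

Do N2-C3 and C3-C4 change together or one after the other? The blind forecast that C3-C4 would change before N2-C3 along the path stays open: the calculation does not settle it. N2-C3 reaches half of its change at 38% of the stretch of the path in which the bonds change, and C3-C4 reaches half of its change at 43% of that stretch. The guess that N2-C3 would let go only past the saddle point does not hold: that bond is already largely broken at the saddle point.

Now the shape of the path: the blind forecast that the path would run in two stages does not hold: the path has a single stage.

The climb to the saddle point costs a 40.9 kcal/mol barrier in electronic energy above the minimum at the reactant end of the path at ωB97M-V/def2-TZVP//B3LYP-D3(BJ)/def2-SVP in the gas phase. Beside it stands a 43.3 kcal/mol barrier in electronic energy above the minimum at the reactant end of the path at B3LYP-D3(BJ)/def2-SVP in the gas phase. The blind forecast of 33.0 kcal/mol for the barrier in electronic energy above the minimum at the reactant end of the path at B3LYP-D3(BJ)/def2-SVP in the gas phase lies 10.3 kcal/mol under the calculated value.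

The bonds to look at next are again N2-C3 and C3-C4. 99% into the stretch of the path in which the bonds change, the electronic energy at B3LYP-D3(BJ)/def2-SVP in the gas phase stands at 39.1 kcal/mol above the minimum at the reactant end of the path; N2-C3 is 2.53 Å long (bond order 0.10), C3-C4 is 2.81 Å long (0.03). The point at 99% of that stretch is not the path's end: its energy stands 4.2 kcal/mol above the minimum at the product end of the path. The calculation gives a reaction energy of 34.9 kcal/mol in electronic energy between the minima at the two ends of the path at B3LYP-D3(BJ)/def2-SVP in the gas phase. For steps of this kind the more reliable ωB97M-V/def2-TZVP puts the reaction energy about 9 kcal/mol lower than B3LYP-D3(BJ)/def2-SVP does, which would make it about +26 kcal/mol for this step.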